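In `N#C[C:4]1=[CH:7]C[CH:3]=[CH:2]1.C[C:8](C1CC1)=[S:1]>>C[C@:8]1(C2CC2)[C@H:3]2C[C@H:7]([C:4](C#N)=[CH:2]2)[S:1]1` the bonds to be made are C3-C8 and C7-S1, and no sigma bond is broken outright. As drawn, from left to right, this step is a hetero-Diels-Alder reaction of a diene with a thiocarbonyl compound. The diene is `N#C[C:4]1=[CH:7]C[CH:3]=[CH:2]1`, a five-membered carbon ring whose double bonds are C4-C7 and C3-C2, with C2 bonded to C4 and a methylene carbon linking C3 and C7. C4 bears the cyano group, while C2, C3 and C7 each bear one hydrogen. The thiocarbonyl compound is `C[C:8](C1CC1)=[S:1]`, in which C8 bears a methyl group and a cyclopropyl group and is double-bonded to S1. The ends of the diene are C3 and C7: C8 bonds to C3, and S1 bonds to C7. In the same step, C4-C7 drops to a single bond, C3-C2 drops to a single bond, C2-C4 rises to a double bond, and C8-S1 drops to a single bond. The product is `C[C@:8]1(C2CC2)[C@H:3]2C[C@H:7]([C:4](C#N)=[CH:2]2)[S:1]1`, a bicyclic compound in which the new C8 and S1 bridge links C3 and C7, and C8 now bears methyl, cyclopropyl, S1 and C3. At the saddle point the reacting atoms form a ring of six atoms, and its shape is exo, with cyclopropyl as the reference group. The two barriers told here count from the separated molecules; in this class two molecules meet at the saddle point; all at B3LYP-D3(BJ)/def2-SVP, geometries and harmonic frequencies too, as ideal gases at 298.15 K and 1 atm each. Three terms lead from the electronic barrier to the free energy of activation: zero-point energy, thermal enthalpy, and minus the temperature times the entropy, each as a change. This step shows 6.3 kcal/mol as electronic barrier and 21.8 kcal/mol in free energy, hence a correction of +15.5 kcal/mol. +14.5 kcal/mol is the entropy term by itself: where two molecules moved and turned freely, one unit does so at the saddle point, and the rest has become vibration. 148 of this class's steps give a median correction of +14.7 kcal/mol; their middle four fifths span +13.8 kcal/mol to +15.8 kcal/mol; the step told here lies inside that range. A margin of 1.1 kcal/mol around the electronic barrier plus 14.7 kcal/mol took in at least four in five of these steps: keep it for a further step. Here: 6.3 kcal/mol plus 14.7 kcal/mol makes 21.0 kcal/mol, against 21.8 kcal/mol computed: 0.8 kcal/mol apart, inside the margin.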